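Which bonds have to be made and broken in `CC(C)(C)[C:1](=[CH2:4])[CH2:3][O:9][C:7](C)=[S:2]>>CC(C)(C)[C:1]([CH2:4][S:2][C:7](C)=[O:9])=[CH2:3]`, and what is the molecule on each side? The step drawn here, read from left to right, is a [3,3] rearrangement of an O-allylic thiono compound to the S-allylic thiolo compound, drawn as one step. S2-C4 has to be made and O9-C3 has to be broken. The reactant is a thiono compound: C7 carries a methyl group, a double bond to S2 and a single bond to O9, and O9 links C7 to the methylene carbon C3. C3 is bonded to C1, which carries a tert-butyl group and a double bond to the second methylene carbon, C4. C3 and C4 each carry two hydrogen atoms and no other substituent. The product is a thiolo compound, in which S2 links the acyl carbon C7 to the methylene carbon C4, and C4 is bonded to C1. C7-O9 rises to a double bond, which gives an acetyl group on S2, and S2-C7 drops to a single bond. C3-C1 rises to a double bond, and C3 is now the terminal methylene carbon of the product; C1-C4 drops to a single bond. The reacting atoms S2, C7, O9, C3, C1 and C4 form a ring of six atoms at the transition state, in a chair shape. Electronic energies in the gas phase are used throughout; a reaction energy is the difference between the reactant and the product, each at its lowest located minimum; one set of geometries, optimised at B3LYP-D3(BJ)/def2-SVP, serves both levels. This step's reaction energy reads -11.8 kcal/mol at B3LYP-D3(BJ)/def2-SVP and -14.1 kcal/mol at B3LYP-D3(BJ)/def2-TZVP: a shift of -2.3 kcal/mol. Over 367 counted steps of this class, the median shift is -2.3 kcal/mol and eight of ten fall between -2.7 kcal/mol and -1.8 kcal/mol; this step is among those counted and lies inside that span. As to a further step of the class, take 2.3 kcal/mol off its reaction energy at B3LYP-D3(BJ)/def2-SVP to estimate the one at B3LYP-D3(BJ)/def2-TZVP, usually to within 0.5 kcal/mol (how far that span reaches from its median); such a margin covers the move from one level to the other and says nothing of the error left at the second. On this step -11.8 kcal/mol less 2.3 kcal/mol gives -14.1 kcal/mol, which is the value computed at B3LYP-D3(BJ)/def2-TZVP to the tenth; if the 2.3 kcal/mol is left out, the gap comes to 2.3 kcal/mol.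

How often such an estimate holds was counted on some computed cases of the class; for further cases it may hold less often.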